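I have this open-chain ether and the step that closes it: what does the barrier come to in two kinds of calculation, and what do I allow for on a next step like it?

Begin with the groups on the reacting atoms: in `CC(=O)/[CH:9]=[CH:2]/COC/[CH:6]=[CH:5]/[CH:4]=[CH2:7]>>CC(=O)[C@@H:9]1[CH2:7][CH:4]=[CH:5][C@H:6]2COC[C@H:2]21` an acetyl group sits on C9, and the neighbouring C2 carries a methylene group that leads through an ether oxygen and another methylene group to C6. The step drawn here, read from left to right, is an intramolecular Diels-Alder reaction.

The reactant is one open chain, and both partners of the step lie in it. At one end stands a diene of four carbons, C7, C4, C5 and C6, with a double bond between C7 and C4 and another between C5 and C6. C7 is a methylene end with no substituent. C4 and C5 each carry one hydrogen, and C6 carries one hydrogen and the link of methylene, oxygen and methylene. At the other end of that link stands the double bond between C2 and C9, with one hydrogen on each of these carbons.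

Two bonds form in the same step: C7-C9 is a new bond, and C6-C2 is a new bond. C4-C5 rises to a double bond. C7-C4 drops to a single bond, C5-C6 drops to a single bond, and C9-C2 drops to a single bond.

The product holds a new six-membered carbon ring with one double bond, between C4 and C5. A five-membered ring of four carbons and the oxygen shares the new C6-C2 bond with it. C9, C2 and C6 are drawn as stereocentres, and the acetyl group stays on C9.

Both barriers are electronic energies in the gas phase, counted from the reactant at its lowest located minimum, on geometries from B3LYP-D3(BJ)/def2-SVP. At B3LYP-D3(BJ)/def2-SVP this step's barrier is 18.7 kcal/mol, at B3LYP-D3(BJ)/def2-TZVP 20.7 kcal/mol: a move by +2.0 kcal/mol. That move has a median of +2.9 kcal/mol in its class (329 steps computed alike) and runs from +1.6 kcal/mol to +4.2 kcal/mol in eight of ten: this step lies inside that span. In eight of ten or more of these steps the class's median, added to the barrier at B3LYP-D3(BJ)/def2-SVP, gave the barrier at B3LYP-D3(BJ)/def2-TZVP to within 1.3 kcal/mol: on a next step of the class computed alike allow for that much. On this step itself 18.7 kcal/mol with the median added gives 21.6 kcal/mol, 0.9 kcal/mol from the 20.7 kcal/mol at B3LYP-D3(BJ)/def2-TZVP: within that allowance.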